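`C[SiH2:6][CH2:5]/[CH:1]=[CH:4]/CC#N`

Make Si6-C4, break Si6-C5: in `C[SiH2:6][CH2:5]/[CH:1]=[CH:4]/CC#N>>C[SiH2:6][C@@H:4](CC#N)[CH:1]=[CH2:5]` the silicon moves from one end of the three-carbon chain C5, C1, C4 to the other. The reactant is an allylsilane. Si6 carries one methyl group and two hydrogens and is bonded to the methylene carbon C5. C5 is joined to C1, which carries one hydrogen, and C1 is joined to C4 by a double bond drawn (E). C4 carries one hydrogen and a cyanomethyl group, a methylene carbon with the cyano group at its end. As the silicon shifts, C1-C4 drops to a single bond and C5-C1 rises to a double bond. New in the product is a terminal vinyl group made of C1 and C5, with C5 as its methylene end. C4 now bears silicon as well, and with its four different groups it is a stereocentre, drawn with one definite configuration. For this reaction's class there is a card (the numbers of one class's reactions, counted together), made from 51 reactions that we computed ourselves; as drawn, each is a 1,3-silyl shift of an allylsilane; without exception they start from an allylsilane with an (E) group at position 3 and one methyl group and two hydrogens on silicon. Energies are electronic energies at ωB97M-V/def2-TZVP//B3LYP-D3(BJ)/def2-SVP in the gas phase; a barrier counts from the minimum at the reactant end of the path. The card's barriers have a median of 47.5 kcal/mol; eight of ten lie between 43.3 kcal/mol and 50.6 kcal/mol. Estimating each member by the median of all the others gives a mean absolute error of 2.5 kcal/mol, and 53% of the members come out within two kcal/mol. The estimate for this reaction is 47.5 kcal/mol: the median of the members beside it. Calculated, this reaction's barrier is 47.3 kcal/mol. That lies inside the span of the card's middle eight tenths. The estimate stands 0.2 kcal/mol too high, which is smaller than the 2.5 kcal/mol that the card errs by on the mean. At the saddle point, for Si6-C4 the card's middle eight tenths run from 2.32 Å to 2.39 Å, the card's estimate is 2.36 Å, the calculated length 2.33 Å; for Si6-C5 the card's middle eight tenths run from 2.34 Å to 2.46 Å, the card's estimate is 2.42 Å, the calculated length 2.35 Å.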